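`c1ccc(O[C@@H:3]([CH2:5][CH:2]=[CH2:4])[CH:9]=[CH2:6])cc1`

Compare the two structures and you find one change: the group on C3. In `[CH2:4]=[CH:2][CH2:5][C@@H:3]([CH:9]=[CH2:6])Oc1ccccc1`, C3 carries a phenoxy group, attached through its oxygen. In `[CH2:4]=[CH:2][CH2:5][C@H:3]([CH:9]=[CH2:6])C(=O)NC`, C3 carries a methylcarbamoyl group, attached through its carbonyl carbon.

Where does that group stand relative to the reacting atoms? Write out the step for the phenoxy member and you can see it: `c1ccc(O[C@@H:3]([CH2:5][CH:2]=[CH2:4])[CH:9]=[CH2:6])cc1>>c1ccc(O/[CH:3]=[CH:9]\[CH2:6][CH2:4][CH:2]=[CH2:5])cc1`. Follow the labels. C4-C6 forms, joining the two terminal alkene carbons. C5-C3 breaks. C2-C5 rises to a double bond and C3-C9 rises to a double bond, while C4-C2 drops to a single bond and C9-C6 drops to a single bond. The group therefore stands directly on a reacting atom, one that loses a bond in this step. In the product, that atom is an alkene carbon, and the group stays attached to it. The methylcarbamoyl member goes through the same changes of bonds.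

That leaves several open questions for you. Does the swap on C3 alter the barrier at all? Does it touch the bond on C3 that is breaking? Does it reach as far as the bond forming between C4 and C6? And where does the step end in each case?

Start with the barrier, and with one convention: energies are given in electronic energy at ωB97M-V/def2-TZVP//B3LYP-D3(BJ)/def2-SVP in the gas phase, unless something else is named, and a barrier is counted from the reactant at its lowest located minimum. How high does the calculation put each barrier? Going from the phenoxy member to the methylcarbamoyl member lowers the barrier in electronic energy above the reactant at its lowest located minimum at ωB97M-V/def2-TZVP//B3LYP-D3(BJ)/def2-SVP in the gas phase by 1.2 kcal/mol, from 38.4 kcal/mol to 37.2 kcal/mol.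

Now go to the transition states. In the optimised structures of both members, the reacting atoms form a ring of six atoms in a chair, and in the methylcarbamoyl member the amide carbonyl group is s-cis to the forming C3-C9 double bond. The group stands on C3. The bond to ask about next is C5-C3, and then C4-C6. How long is each of them at the saddle point? In the phenoxy case, C5-C3 at the transition state of the phenoxy member, 2.11 Å, is shorter than C4-C6, 2.15 Å. Turn to the other case: C4-C6 at the transition state of the methylcarbamoyl member, 2.16 Å, is longer than C5-C3, 2.11 Å.

How far has each bond come in its change? You need one definition here: bond orders are Wiberg bond orders in the IAO basis, at B3LYP-D3(BJ)/def2-SVP. Place the two members side by side and you find that the two members are about the same in the C4-C6 distance, the C5-C3 distance, the share of its change in bond order that C4-C6 has made and the share of its change in bond order that C5-C3 has made, all at the transition state. Where on the path does each saddle point stand? The transition state is central in both members.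

And where does the step end? The reaction energy in electronic energy between the separate, relaxed molecules of the two sides at ωB97M-V/def2-TZVP//B3LYP-D3(BJ)/def2-SVP in the gas phase for the methylcarbamoyl member, 0.0 kcal/mol, is higher than that for the phenoxy member, -2.2 kcal/mol.

One more comparison remains for you, using the method that produced the geometries: the barrier in electronic energy above the reactant at its lowest located minimum at B3LYP-D3(BJ)/def2-SVP in the gas phase for the methylcarbamoyl member, 30.2 kcal/mol, is lower than that for the phenoxy member, 31.3 kcal/mol.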